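Which of the two new bonds in this reaction comes first, and how high is the barrier?

Let us begin with the frontier orbitals of the two molecules in `O=[C:1]=[C:3](F)F.C[Si](C)(C)[C:5]#[C:8]C(F)(F)F>>C[Si](C)(C)[C:5]1=[C:8](C(F)(F)F)[C:1](=O)[C:3]1(F)F`. Here partner A is `O=[C:1]=[C:3](F)F`, which bears C1 and C3, and partner B is `C[Si](C)(C)[C:5]#[C:8]C(F)(F)F`, which bears C5 and C8. In the calculation, partner A has the HOMO of partner A at -6.6 eV at B3LYP-D3(BJ)/def2-SVP and the LUMO of partner A at -2.8 eV at B3LYP-D3(BJ)/def2-SVP. Partner B has the HOMO of partner B at -8.1 eV at B3LYP-D3(BJ)/def2-SVP and the LUMO of partner B at -0.5 eV at B3LYP-D3(BJ)/def2-SVP. Which pairing of a filled with an empty orbital lies closer? The gap from the HOMO of partner A to the LUMO of partner B at B3LYP-D3(BJ)/def2-SVP, 6.1 eV, is larger than the gap from the HOMO of partner B to the LUMO of partner A at B3LYP-D3(BJ)/def2-SVP, 5.4 eV.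

As drawn, from left to right, this step is a [2+2] cycloaddition of a ketene with an alkyne to a cyclobutenone.

Now read the drawing. C1 carries the oxygen and C3 carries two fluorine atoms. C5 carries the trimethylsilyl group and C8 the trifluoromethyl group. Two bonds form, C3-C5 and C1-C8. C3-C1 drops to a single bond, and the triple bond C8-C5 becomes a double bond. The product holds a ring of four carbon atoms. The two ends of each partner carry different groups. How long are the two new contacts at the transition state, how far has each come, and which partner gives up charge?

The saddle point, with a single imaginary frequency of 317i cm-1, has 2.81 Å for C3-C5 and 2.01 Å for C1-C8 at the transition state. The bond orders are of Wiberg's kind, in the IAO basis and the charges are IAO charges, at B3LYP-D3(BJ)/def2-SVP. On that measure, C3-C5 has made 9% of its change in bond order at the transition state, while C1-C8 has made 31% of its change in bond order. Along the path C3-C5 lags behind C1-C8. The path runs in two stages through a single transition state, with no minimum between them. The saddle point is early, and on average the two forming bonds stand at 20% of their change in bond order at the transition state. As for charge, partner B has given up 0.16 e of charge at the transition state.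

How high is that saddle point, and where does the step end? Energies are given in electronic energy at ωB97M-V/def2-TZVP//B3LYP-D3(BJ)/def2-SVP in the gas phase and a barrier is counted from the complex of the two partners, unless something else is named. The calculation gives a barrier of 10.8 kcal/mol in electronic energy above the complex of the two partners at ωB97M-V/def2-TZVP//B3LYP-D3(BJ)/def2-SVP in the gas phase. The step closes with a reaction energy of -64.9 kcal/mol in electronic energy between the minima at the two ends of the path at ωB97M-V/def2-TZVP//B3LYP-D3(BJ)/def2-SVP in the gas phase.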